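I begin with what the forecaster could see. It had the drawn structures, the list of bonds that change, the method and the medium. It had no number from any calculation.

The reaction is `[CH3:9][CH2:5][CH2:4][CH:2]=[O:6]>>[CH2:9]=[CH2:5].[OH:6][CH:2]=[CH2:4]`. I read it off the drawing myself. The reactant is `[CH3:9][CH2:5][CH2:4][CH:2]=[O:6]`, a chain of four carbons that closes with an aldehyde group. H9 sits on the terminal carbon C9. O6-H9 forms. C9-H9 breaks. C5-C4 breaks. C9-C5 rises to a double bond, C4-C2 rises to a double bond, and C2-O6 drops to a single bond. The products are `C=C` and `C=CO`. At the saddle point the reacting atoms form a ring of six.

Now the forecast. The forecaster reasoned toward the barrier in two parts. It expected the products to lie above the reactant, because a carbon-carbon single bond and a carbonyl double bond would be traded for two weaker carbon-carbon double bonds. It also expected the back reaction to cost a barrier of its own. The forecaster thought that nothing on the reacting atoms would help the forward step. In the forecaster's view the hydrogen would come from an unactivated methyl group, and it reasoned that a plain aldehyde oxygen would be a poor acceptor. The forecaster added the two parts and so guessed its barrier.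

For the geometry, the forecaster pictured H9 as shared between C9 and O6. It expected H9 to lean toward the oxygen, since the products should lie above the reactant, and it guessed a stretched C9-H9 on those grounds. It expected C5-C4 to be elongated but still partly bonded. The forecaster judged the transition state central, because it thought that the back reaction would cost a barrier too and that the hydrogen would be shared and not delivered.

The energies at ωB97X-D3/def2-TZVP are electronic energies in the gas phase, each side as the set optimised it, the molecules of a side together as one complex: the energies and the saddle point come from the data set of Grambow, Pattanaik and Green, which checked that the motion of the imaginary mode fits the bonds that change and reports no path followed down from the saddle point. Ours, at B3LYP-D3(BJ)/def2-SVP on the set's geometries, are the bond orders (Wiberg, IAO basis), the IAO charges and any energy named at that level.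

I take the hydrogen's old bond as my opening question. The optimised structures have C9-H9 at 1.09 Å in the reactant and C9-H9 at 1.41 Å at the transition state. The forecast of 1.40 Å for C9-H9 is 0.01 Å shorter than the calculated value and counts as a hit. The hydrogen's new partner is the oxygen, and the saddle point shows O6-H9 at 1.18 Å.

Next the carbon-carbon bond. I find C5-C4 at 1.52 Å in the reactant and C5-C4 at 2.19 Å at the transition state. For that distance, the forecast of 2.05 Å for C5-C4 is 0.14 Å shorter than the calculated value and counts as a hit.

Now the energies. The calculation gives a reaction energy of 35.0 kcal/mol. The way back has a 30.0 kcal/mol reverse barrier above the products' complex. The forward climb is a barrier above the reactant that comes to 65.0 kcal/mol. On the height: the blind forecast of 68.0 kcal/mol for the barrier lies 3.0 kcal/mol over the calculated value.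

What remains is how far the bonds have come. In bond orders, O6-H9 stands at 58% of its change in bond order at the transition state, and C9-H9 stands at 61% of its change in bond order. C5-C4 stands at 62% of its change in bond order. The three forming and breaking bonds have made 60% of their change in bond order on average. As to where the saddle point stands, the blind forecast that the transition state would be central does not hold: the transition state is late.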